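Here is what the forecaster looked at: `CO[C:2](=O)[C@:5]1(C)[CH:4]=[CH:3][CH:6]=[C:1]1Br>>CO[C:2](=O)[C@H:4]1[C:5](C)=[C:1](Br)[CH:6]=[CH:3]1`. The forecaster pictured the ester group sliding from one ring carbon to its neighbour. As drawn, from left to right, this step is a [1,5]-sigmatropic shift of an acyl group around a cyclopentadiene ring.

What can be read off the drawing before anything is computed? The ring has five carbons. C5 carries the methyl group and the ester group, whose carbonyl carbon is C2, and C1 carries the bromine. C2-C5 breaks and C2-C4 forms. In the ring, C5-C1 and C3-C6 rise to double bonds, while C4-C3 and C6-C1 drop to single bonds. What still has to be known? Three things: how high the barrier is, how long the two changing bonds are at the transition state, and where that transition state stands between the two ends.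

The forecaster reasoned that C2 would stay bonded to the ring throughout. It pictured a transition state with C2 bridging C5 and C4. The forecaster argued that the carbonyl carbon would offer an empty low-lying orbital to the ring during the shift. That orbital should bring the barrier below what a simple alkyl group would need. The methyl group on C5 was thought to push the ester group out of plane and to ease the shift further. The forecaster inferred a definite value for the barrier from these two points. The forecaster expected C2-C5 to be somewhat shorter than C2-C4 at the transition state, and it expected both to be stretched beyond a normal single bond. The forecaster judged that the transition state would be central.

Now the calculation. Does anything interrupt the path between the two ends? The path runs in one stage.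

How long is the breaking bond at the top? The optimised path opens with C2-C5 at 1.53 Å at the reactant end of the path, and the saddle point has C2-C5 at 1.88 Å at the transition state. The forecast of 2.10 Å for C2-C5 is 0.22 Å longer than the calculated value.

And the bond that is being made? The path ends with C2-C4 at 1.52 Å at the product end of the path, and the saddle point holds C2-C4 at 1.88 Å at the transition state. On the length of the new bond, the forecast of 2.20 Å for C2-C4 is 0.32 Å longer than the calculated value. Side by side, C2-C4 at the transition state, 1.88 Å, and C2-C5, 1.88 Å, are about the same.

Lengths alone leave open how much bonding remains at that point, so a second measure is needed. By bond order is meant the Wiberg bond order in the IAO basis, by charge the IAO charge, at B3LYP-D3(BJ)/def2-SVP. The saddle point has C2-C4 with a bond order of 0.44 at the transition state and C2-C5 with a bond order of 0.44. Around the ring, it has C5-C1 with a bond order of 1.29 and C3-C6 with a bond order of 1.43. The remaining two ring bonds stand as C4-C3 with a bond order of 1.35 and C6-C1 with a bond order of 1.42.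

Does charge move while the group travels? The migrating carbon carries 0.52 e on C2 at the reactant end of the path and then 0.51 e on C2 at the transition state. The ring carbon it leaves carries -0.02 e on C5 at the reactant end of the path and then 0.00 e on C5 at the transition state. The ring carbon it reaches carries -0.15 e on C4 at the reactant end of the path and then -0.15 e on C4 at the transition state.

How far along the way does the saddle point stand? C2-C5 has covered 53% of the way to its product bond order, and C2-C4 has covered 46% of the way to its product bond order. On average the two forming and breaking bonds stand at 49% of their change in bond order. Concerning the position of the saddle point, the blind forecast that the transition state would be central holds: the transition state is central.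

That leaves the energy, and an energy needs a convention. Energies are given in electronic energy at ωB97M-V/def2-TZVP//B3LYP-D3(BJ)/def2-SVP in the gas phase, unless something else is named, and a barrier is counted from the reactant at its lowest located minimum. Between the two ends of the step the calculation has a reaction energy in electronic energy between the separate, relaxed molecules of the two sides at ωB97M-V/def2-TZVP//B3LYP-D3(BJ)/def2-SVP in the gas phase that comes to -2.6 kcal/mol.

Does the surrounding medium matter for the climb? Going from the gas phase to the SMD (solvation model based on density) continuum model of acetonitrile at B3LYP-D3(BJ)/def2-SVP, in electronic energy, moves the barrier, counted from the reactant at its lowest located minimum, by 0.8 kcal/mol, which counts as about the same. Going from the gas phase to the SMD (solvation model based on density) continuum model of toluene at B3LYP-D3(BJ)/def2-SVP, in electronic energy, moves the barrier, counted from the reactant at its lowest located minimum, by 0.5 kcal/mol, which counts as about the same.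

And how high is the climb itself, across the methods tried? With the saddle point and the minima on both sides kept as optimised at B3LYP-D3(BJ)/def2-SVP, the barrier in electronic energy above the reactant at its lowest located minimum in the gas phase comes to 29.2 kcal/mol at B3LYP-D3(BJ)/def2-SVP, 27.9 kcal/mol at B3LYP/6-31G(d), 29.8 kcal/mol at B3LYP-D3(BJ)/def2-TZVP, 27.6 kcal/mol at PBE0-D3(BJ)/def2-TZVP and 31.2 kcal/mol at ωB97M-V/def2-TZVP. The blind forecast of 24.0 kcal/mol for the barrier in electronic energy above the reactant at its lowest located minimum at ωB97M-V/def2-TZVP//B3LYP-D3(BJ)/def2-SVP in the gas phase lies 7.2 kcal/mol under the calculated value.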